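`O=[C:3]1[CH:4]=[C:8](C(F)(F)F)[C@@H:9]1c1ccncc1>>O=[C:3]=[CH:4]/[C:8](C(F)(F)F)=[CH:9]/c1ccncc1`

`C[Si](C)(C)[C@@H:9]1[C:3](=O)[CH:4]=[C:8]1C(F)(F)F>>C[Si](C)(C)/[CH:9]=[C:8](\C(F)(F)F)[CH:4]=[C:3]=O`

The pair shown is made of two reactions of a single class: from left to right as drawn, an electrocyclic ring opening of a cyclobutenone to a vinylketene each time.

Both reactions start from the same four-membered ring, with the same trifluoromethyl group on C8. C3 carries the ketone oxygen, C4 and C8 share the ring double bond, and C9 closes the ring between C8 and C3. That is the left-hand side, in the 4-pyridyl member and in the trimethylsilyl member alike. On the right-hand side of each, the four-membered ring is open, and a chain runs from the oxygen through C3, C4 and C8 to C9. One ring bond is gone: C3-C9 breaks. C3-C4 rises to a double bond, and C3 now carries two double bonds, one to oxygen and one to C4, which makes that end of the chain the ketene. C8-C9 rises to a double bond as well. C4-C8 drops to a single bond. The one group changed from member to member sits on C9. In the 4-pyridyl member it is a pyridine ring, bonded to C9 through the ring carbon opposite the ring nitrogen. In the trimethylsilyl member it is a silicon atom carrying three methyl groups, bonded directly to C9. On each side, then, the group stands on an atom whose bonds change: on the left-hand side on the ring carbon C9, on the right-hand side on the end of the chain.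

The same structures, those optimised in the gas phase, are used in both media; what is compared throughout is the electronic reaction energy at B3LYP-D3(BJ)/def2-SVP; right-hand side less left-hand side, taken between the reactant and the product, each at its lowest located minimum: that is either member's reaction energy; two reaction energies within 1.0 kcal/mol of each other are too close to call; otherwise the more negative one is named as the lower. The reaction energies in the gas phase are -5.6 kcal/mol (the 4-pyridyl member) and -3.6 kcal/mol (the trimethylsilyl member): the 4-pyridyl member is lower in reaction energy by 2.0 kcal/mol. The 4-pyridyl member's reaction energy in a conductor-like polarizable continuum model of acetonitrile amounts to -3.9 kcal/mol, the trimethylsilyl member's to -2.4 kcal/mol; the two differ by 1.5 kcal/mol, with the 4-pyridyl member the lower. The difference, the trimethylsilyl member's reaction energy less the 4-pyridyl member's, is what a formal exchange would cost or give: the trimethylsilyl member's reaction forwards together with the 4-pyridyl member's backwards. The step from the gas phase to the conductor-like model of acetonitrile changes the reaction energy of the 4-pyridyl member by +1.7 kcal/mol and that of the trimethylsilyl member by +1.2 kcal/mol; the difference was +2.0 kcal/mol and becomes +1.5 kcal/mol: a change of 0.5 kcal/mol. For this class the count runs over 275 pairs, which draw on 256 reactions: signs aside, the median is 1.8 kcal/mol for a reaction energy's shift and 0.5 kcal/mol for a difference's change, and 1.0 kcal/mol bounds the change in eight pairs out of ten; ranking is possible in the gas phase for 198 pairs: in the conductor-like model of acetonitrile the ranking comes out the same in 184, opposite in none, too close to call in 14; this pair is part of that count. Looking ahead to the next pair of this class, no correction is applied: the difference in the gas phase is taken over in the conductor-like model of acetonitrile, and eight times out of ten that misses by 1.0 kcal/mol or less; the ranking is kept in 184 of 198 ranked pairs; one reaction energy alone shifts by 1.8 kcal/mol in the median, at least double the 0.5 kcal/mol of a difference; whether the continuum model is right in itself, these counts do not say. This pair: a change of 0.5 kcal/mol in the difference, within the 1.0 kcal/mol that covers eight pairs in ten; the 4-pyridyl member stays the lower member, in the gas phase and in the conductor-like model of acetonitrile.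

How often such an estimate holds was counted on some computed cases of the class; for further cases it may hold less often.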